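Where on its path does the saddle point of the step `CO/[CH:7]=[CH:1]\[O:2][CH2:9]/[CH:4]=[CH:6]/C>>CO[C@@H:7]([C@@H:6](C)[CH:4]=[CH2:9])[CH:1]=[O:2]` lie, and how does that place stand among the steps of its class?

The bond C7-C6 has to be made and the bond O2-C9 has to be broken.

The step drawn here, read from left to right, is a Claisen-type [3,3]-sigmatropic rearrangement of an allyl vinyl or allyl aryl ether, sulfide or amine.

The reactant is an open-chain ether, and its reacting atoms run in the order C7, C1, O2, C9, C4, C6. C7 and C1 are joined by a double bond, and C1 is bonded to the ether oxygen O2: this is the vinyl part of the ether. O2 is bonded to the methylene carbon C9, C9 is bonded to C4, and C4 and C6 are joined by a double bond: this is the allyl part. The new bond C7-C6 joins the two ends of this six-atom stretch, and O2-C9 breaks at its middle. The other four bonds on the stretch change their order in the same step. C1-O2 rises to a double bond, and C9-C4 rises to a double bond. C7-C1 drops to a single bond, and C4-C6 drops to a single bond. At the saddle point the six reacting atoms form a ring, and that ring is a chair.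

The product is an aldehyde with an open chain. C1 now carries the aldehyde group, with O2 as its oxygen, and C4 and C9 make up a vinyl group that ends in the methylene carbon C9.

The step also bears two groups beyond the bare allyl vinyl skeleton. A methoxy group sits on C7, the end of the vinyl part, and a methyl group sits on C6, the end of the allyl part. Each of these two carbons carries one hydrogen as well, and C1 and C4 each carry one hydrogen. Both groups stay on their carbons through the step. In the product C7 holds the methoxy group, a hydrogen, C1 and C6, and C6 holds the methyl group, a hydrogen, C4 and C7. The product is drawn with a defined configuration at both of these carbons, which are joined by the new bond.

Energies are electronic, at B3LYP-D3(BJ)/def2-SVP in the gas phase, counted from the minimum at the reactant end of the path; how far a bond has come means the share made of its change in Wiberg bond order between the path's two ends.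

22.3 kcal/mol is the barrier, -11.7 kcal/mol the reaction energy.

At the saddle point C7-C6 measures 2.46 Å (bond order 0.24) and O2-C9 measures 2.04 Å (bond order 0.36).

The 2,117 steps of its class, computed alike, have a median of 44% for how far the two forming and breaking bonds have come at the saddle point, and eight of ten lie between 37% and 54%; here it is 44% on the mean: this step lies inside that span.

These steps split at their median reaction energy, -16.3 kcal/mol: the more downhill half has its saddle points at a median of 41%, the other half at 46%: in this class the bonds have come less far at the saddle points of the more downhill steps; this step is of the less downhill half.

Three classes, computed alike and ordered by their median reaction energies, each with that median and, behind it, the median of how far the bonds have come at its saddle points: a 1,3-dipolar cycloaddition of an azomethine imine to an alkene, 120 steps: -37.5 kcal/mol, 31%; this step's class, 2,117 steps: -16.3 kcal/mol, 44%; a Chugaev elimination, 42 steps: +2.6 kcal/mol, 45%.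

Within 10 points of the median of this step's class: there lie eight of ten or more of its steps, and so much a next step of the class has to allow for; less far the more downhill that next step is.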